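The forecaster could see the drawn structures, the bonds that change, the level of theory, the medium and what was asked. It could see no number of the calculation: no energy, no length, no charge, no bond order. The reaction as drawn is `C[C:7]#[N+:5][N-:1]c1ccccc1.OC[C:8]#[CH:9]>>C[c:7]1[n:5][n:1](-c2ccccc2)[cH:9][c:8]1CO`.

As drawn, from left to right, this step is a 1,3-dipolar cycloaddition of a nitrile imine to an alkyne.

Partner A is `C[C:7]#[N+:5][N-:1]c1ccccc1`, which bears N1, N5 and C7, and partner B is `[CH:9]#[C:8]CO`, which bears C8 and C9. In the drawing, C7 carries a methyl group and is triply bonded to N5, which bears the formal positive charge. N1 bears the formal negative charge and the phenyl ring. In partner B, C8 carries the hydroxymethyl group and C9 carries a hydrogen, and these two carbons share the triple bond. The new bonds are C7-C8 and N1-C9. The product ring has five members, two of them nitrogen, and the phenyl ring stays on N1.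

The forecaster expected a strongly exothermic step. It reasoned that the dipole should be highly reactive and that distorting the alkyne should cost little, so the barrier should stay low. The forecaster reasoned that setting the substituted carbon C8 against C7 should be somewhat less favourable electronically and should nudge the barrier upward. With a low barrier and such a large release of energy the transition state should lie early on the path. For the geometry, the forecaster judged that C7 should carry the larger frontier-orbital coefficient. It assumed that the alkyne should be nearly unpolarised. The forecaster expected C7-C8 to be the shorter contact and N1-C9 to be the longer one. It thought that the hydroxymethyl group on C8 and the methyl group on C7 should stretch C7-C8 slightly.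

Now the calculation, beginning with the geometry. The saddle point has a single imaginary frequency of 326i cm-1, and the path has a single stage. How far apart do the reacting ends stand there? The optimised structure has C7-C8 measuring 2.35 Å at the transition state. The forecast of 2.25 Å for C7-C8 proved 0.10 Å too short, which counts as a hit. The second contact comes out with N1-C9 measuring 2.41 Å. The forecast of 2.40 Å for N1-C9 proved 0.01 Å too short, which counts as a hit. The finished ring has C7-C8 measuring 1.43 Å at the product end of the path and N1-C9 measuring 1.37 Å. For the motion at the saddle point, of the stretching of the two forming bonds in the imaginary mode, C7-C8 makes up 69%.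

How far have the bonds come at that point? Charges are IAO charges and bond orders are Wiberg bond orders in the IAO basis, at B3LYP-D3(BJ)/def2-SVP. On this measure the calculation has a C7-C8 bond order of 0.21 at the transition state and an N1-C9 bond order of 0.19. The two triple bonds of the drawing stand at a C7-N5 bond order of 2.12 and a C8-C9 bond order of 2.63. Along the path, C7-C8 stands at 16% of its change in bond order, and N1-C9 stands at 15% of its change in bond order. C7-C8 and N1-C9 are about equally far along at the transition state, with a synchronicity of 0.95 at the transition state. The two forming bonds have made 16% of their change in bond order on average at the transition state. As for the position of the saddle point on the path, the blind forecast that the transition state would be early holds: this is an early transition state.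

The electrons come next. Partner A has given up 0.05 e of charge at the transition state, and partner B has taken up 0.05 e of charge at the transition state. The frontier orbitals of the two molecules include the HOMO of partner A at -5.4 eV at B3LYP-D3(BJ)/def2-SVP and the LUMO of partner B at 0.4 eV at B3LYP-D3(BJ)/def2-SVP, and also the HOMO of partner B at -7.4 eV at B3LYP-D3(BJ)/def2-SVP and the LUMO of partner A at -1.0 eV at B3LYP-D3(BJ)/def2-SVP. The gap from the HOMO of partner A to the LUMO of partner B at B3LYP-D3(BJ)/def2-SVP, 5.8 eV, is smaller than the gap from the HOMO of partner B to the LUMO of partner A at B3LYP-D3(BJ)/def2-SVP, 6.5 eV.

That leaves the energy of the step. Unless something else is named, barriers are counted from the separated molecules and given in electronic energy, in the gas phase, at ωB97M-V/def2-TZVP//B3LYP-D3(BJ)/def2-SVP. Across the whole step the calculation gives a -110.3 kcal/mol reaction energy between the separate, relaxed molecules of the two sides, in electronic energy at ωB97M-V/def2-TZVP//B3LYP-D3(BJ)/def2-SVP in the gas phase. For the medium, going from the gas phase to the SMD (solvation model based on density) continuum model of acetonitrile at B3LYP-D3(BJ)/def2-SVP, in electronic energy, raises the barrier, counted from the separated molecules, by 1.5 kcal/mol. With the other solvent, going from the gas phase to the SMD (solvation model based on density) continuum model of toluene at B3LYP-D3(BJ)/def2-SVP, in electronic energy, raises the barrier, counted from the separated molecules, by 1.1 kcal/mol. How high is the climb in the gas phase? In the calculation, on the geometries optimised at B3LYP-D3(BJ)/def2-SVP, the saddle point's and those of the minima on both sides, the barrier in electronic energy above the separated molecules in the gas phase comes to 3.3 kcal/mol at B3LYP-D3(BJ)/def2-SVP, 5.3 kcal/mol at B3LYP-D3(BJ)/def2-TZVP, 8.4 kcal/mol at M06-2X/def2-TZVP, 3.2 kcal/mol at PBE0-D3(BJ)/def2-SVP and 6.5 kcal/mol at ωB97M-V/def2-TZVP. The blind forecast of 12.0 kcal/mol for the barrier in electronic energy above the separated molecules at ωB97M-V/def2-TZVP//B3LYP-D3(BJ)/def2-SVP in the gas phase proved 5.5 kcal/mol too high.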